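Bonds to make and break, by label, in this step: `CC(C)(C)C=[C:9]=[O:6].O=[C:7]=[CH:3]Br>>CC(C)(C)/C=[C:9]1\[O:6][C:7](=O)[C@@H:3]1Br`. The step drawn here, read from left to right, is a [2+2] cycloaddition of two ketenes to a 4-alkylidene beta-lactone (the diketene type). C3-C9 forms and C7-O6 forms: these are the two new bonds on the product side. No bond breaks outright. C3-C7 drops to a single bond, and C9-O6 drops to a single bond. On the left stand two separate ketenes. The first, `CC(C)(C)C=[C:9]=[O:6]`, is tert-butylketene: its central carbon is C9, its oxygen is O6, and it takes part through the C9-O6 double bond. The second, `O=[C:7]=[CH:3]Br`, is bromoketene: its central carbon is C7, its terminal carbon is C3, and it takes part through the C3-C7 double bond. One ketene therefore reacts across its carbon-oxygen double bond and the other across its carbon-carbon double bond. On the right stands one molecule, `CC(C)(C)/C=[C:9]1\[O:6][C:7](=O)[C@@H:3]1Br`, with a four-membered ring of three carbons and one oxygen. C3 carries the bromine and a hydrogen, and it is a stereocentre in the product, drawn as one configuration. C7 carries the carbonyl oxygen of the lactone. C9 carries the exocyclic double bond to the carbon with the tert-butyl group, and that group is drawn cis to O6 across this double bond. In this class two molecules become one; energies, geometries and harmonic frequencies alike come from B3LYP-D3(BJ)/def2-SVP, gas phase; the two reaction energies told here are taken between the separate, relaxed molecules of the two sides, as the product side's energy less the reactant side's; each species counts as an ideal gas at 1 atm, 298.15 K. This step's reaction energy is -31.7 kcal/mol in electronic energy and -14.4 kcal/mol in free energy: a correction of +17.3 kcal/mol. Two molecules end as one, so free motion has turned into vibration: the entropy term alone comes to +14.0 kcal/mol; zero-point energy and thermal enthalpy make up the other +3.3 kcal/mol of the correction. Over 22,021 computed steps of every class in which two molecules become one (up to 28 non-hydrogen atoms), around a median of +18.1 kcal/mol, four in five of the corrections lie from +16.1 kcal/mol to +19.7 kcal/mol; a step of an unknown class can go by this: add 18.1 kcal/mol to its electronic reaction energy, give or take 2.0 kcal/mol. That margin comes from the classes counted, most of them cycloadditions, and does not hold for every class: many steps that join two molecules add only about 15 kcal/mol. Narrowed to this class (134 counted steps) the median correction is +17.4 kcal/mol and four in five fall between +16.9 kcal/mol and +18.1 kcal/mol; the step told here stands inside that range. On a further step of the class the estimate of the reaction energy in free energy is its electronic reaction energy plus 17.4 kcal/mol, give or take 0.7 kcal/mol, that range's farthest reach from its median; it is the correction's spread that the margin measures: how accurate the reaction energy is at this level is another matter. For this step the count of molecules alone leads to -13.6 kcal/mol, the calculation to -14.4 kcal/mol: a gap of 0.8 kcal/mol, inside the count's margin of 2.0 kcal/mol. The class's rule yields -31.7 kcal/mol plus 17.4 kcal/mol, that is -14.3 kcal/mol, and leaves 0.1 kcal/mol to the computed -14.4 kcal/mol: inside the class's margin of 0.7 kcal/mol; the nearer estimate is the class's.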